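`C[SiH2:5][CH2:3]/[CH:7]=[CH:4]/C1CCCC1>>C[SiH2:5][C@@H:4](C1CCCC1)[CH:7]=[CH2:3]`

`C[SiH2:5][CH2:3]/[CH:7]=[CH:4]/c1ccc(F)cc1>>C[SiH2:5][C@H:4](c1ccc(F)cc1)[CH:7]=[CH2:3]`

The two reactions shown share their class: either one, taken from left to right as drawn, is a 1,3-silyl shift of an allylsilane.

One group differs between the two structures: C4 carries a cyclopentyl ring in the cyclopentyl member and a 4-fluorophenyl ring in the 4-fluorophenyl member. On the left-hand side of each reaction stands the allylsilane: the silicon of the methylsilyl group, Si5, is bonded to the methylene carbon C3, C3 is bonded to C7, and C7 and C4 share the double bond. On the right-hand side stands an isomer of it: Si5 is bonded to C4, and C3 and C7 form a terminal alkene attached to C4. The right-hand side has the new Si5-C4 bond, and the Si5-C3 bond is lost. C3-C7 rises to a double bond and C7-C4 drops to a single bond. All of this is the same in both members. The changed group sits directly on C4, an atom whose bonds change, on both sides. On the left-hand side C4 is an alkene carbon with no bond to silicon; on the right-hand side the group and Si5 share C4. In the 4-fluorophenyl member the fluorine stands further off, on the ring carbon opposite the one bonded to C4.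

Lower means further towards the negative; at 1.0 kcal/mol or less apart, two reaction energies are too close to call; reactants and products keep the structures optimised at B3LYP-D3(BJ)/def2-SVP, where their harmonic frequencies are computed as well; either member's reaction energy is a difference between the reactant and the product, each at its lowest located minimum: right-hand side less left-hand side; only the kind of energy changes; level and medium stay B3LYP-D3(BJ)/def2-SVP and the gas phase; free energy is meant at 298.15 K, with each molecule as an ideal gas at 1 atm.

In electronic energy the reaction energy of the cyclopentyl member is 3.0 kcal/mol and that of the 4-fluorophenyl member 6.2 kcal/mol: the cyclopentyl member is lower in reaction energy by 3.2 kcal/mol.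

Taken in free energy, the reaction energy is 4.1 kcal/mol in the cyclopentyl member's case and 6.3 kcal/mol in the 4-fluorophenyl member's; the difference comes to 2.2 kcal/mol, and the lower value belongs to the cyclopentyl member.

The difference, the 4-fluorophenyl member's reaction energy less the cyclopentyl member's, is what a formal exchange would cost or give: the 4-fluorophenyl member's reaction forwards together with the cyclopentyl member's backwards.

From electronic energy to free energy, +1.1 kcal/mol is the shift of the cyclopentyl member's reaction energy and +0.1 kcal/mol that of the 4-fluorophenyl member's; the difference between the two changes by 1.0 kcal/mol, from +3.2 kcal/mol to +2.2 kcal/mol.

Within the class (241 counted pairs from 183 reactions), signs aside, the median is 0.4 kcal/mol for a reaction energy's shift and 0.4 kcal/mol for a difference's change, and 0.9 kcal/mol bounds the change in eight pairs out of ten; 133 pairs can be ranked in electronic energy, and in free energy the ranking is unchanged in 111, reversed in none and lost, as too close, in 22; this pair is part of that count.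

On a further pair from this class, the difference in electronic energy is kept as the estimate in free energy, with 0.9 kcal/mol either way covering eight cases out of ten; in 111 of the 133 ranked pairs the lower member stays the same; for a single reaction energy the median shift, 0.4 kcal/mol, is not above the 0.4 kcal/mol by which a difference changes; the counts compare one setting with the other and give no verdict on the harmonic treatment.

This pair: a change of 1.0 kcal/mol in the difference, outside the 0.9 kcal/mol that covers eight pairs in ten; in electronic energy as in free energy, the lower reaction energy belongs to the cyclopentyl member.

How often such an estimate holds was counted on some computed cases of the class; for further cases it may hold less often.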